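The bonds I have to make and break all sit in this reaction: `COC/[CH:7]=[CH:1]/[CH:5]=[CH2:4].FC(F)C[CH:8]=[O:9]>>COC[C@H:7]1[CH:1]=[CH:5][CH2:4][C@H:8](CC(F)F)[O:9]1`. C4-C8 forms. C7-O9 forms. I read the rest off the drawing. C4-C5 drops to a single bond. C1-C7 drops to a single bond. C8-O9 drops to a single bond. C5-C1 rises to a double bond. No bond is lost outright, and no atom leaves either molecule. C7 carries the methoxymethyl group, and C8 carries the difluoroethyl group. I walk round the new ring of the product: O9, C7, C1, C5, C4, C8, and back to O9. That makes six atoms.

As drawn, from left to right, this step is a hetero-Diels-Alder reaction of a diene with a heterodienophile.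

I commit to the structures now. The saddle point and the minima on both sides were optimised at B3LYP-D3(BJ)/def2-SVP. At the saddle point the reacting atoms form a ring of six atoms, and the shape is exo. Every other level here is a single point on those same geometries. That leaves me two open questions. What does each other level do to the barrier? And how high is the barrier at each one?

One convention comes before any energy: unless the sentence names something else, read every energy as electronic energy at B3LYP-D3(BJ)/def2-SVP in the gas phase and every barrier as measured from the separated molecules.

I take the shifts one level at a time, and I start with the basis set alone.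

Set against B3LYP-D3(BJ)/def2-SVP, B3LYP-D3(BJ)/def2-TZVP//B3LYP-D3(BJ)/def2-SVP raises the barrier, counted from the separated molecules, by 6.0 kcal/mol; both barriers are in electronic energy in the gas phase.

Next I return to the original basis set and exchange the functional.

Set against B3LYP-D3(BJ)/def2-SVP, PBE0-D3(BJ)/def2-SVP//B3LYP-D3(BJ)/def2-SVP moves the barrier, counted from the separated molecules, by 0.9 kcal/mol: the two values count as about the same; both barriers are in electronic energy in the gas phase.

Now I exchange functional and basis set at once.

Set against B3LYP-D3(BJ)/def2-SVP, M06-2X/6-31G(d)//B3LYP-D3(BJ)/def2-SVP raises the barrier, counted from the separated molecules, by 2.9 kcal/mol; both barriers are in electronic energy in the gas phase.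

I stay with that kind of move and take the next name.

Set against B3LYP-D3(BJ)/def2-SVP, ωB97X-D/6-311+G(d,p)//B3LYP-D3(BJ)/def2-SVP raises the barrier, counted from the separated molecules, by 6.7 kcal/mol; both barriers are in electronic energy in the gas phase.

One name remains.

Set against B3LYP-D3(BJ)/def2-SVP, ωB97M-V/def2-TZVP//B3LYP-D3(BJ)/def2-SVP raises the barrier, counted from the separated molecules, by 7.7 kcal/mol; both barriers are in electronic energy in the gas phase.

Those are the shifts. Now I want the barriers themselves, in the same order, and I begin where the geometry was found. The calculation starts me at a barrier that comes to 15.2 kcal/mol above the separated molecules, in electronic energy at B3LYP-D3(BJ)/def2-SVP in the gas phase. Next on my list stands a barrier that comes to 21.2 kcal/mol above the separated molecules, in electronic energy at B3LYP-D3(BJ)/def2-TZVP//B3LYP-D3(BJ)/def2-SVP in the gas phase. I write down a barrier that comes to 14.3 kcal/mol above the separated molecules, in electronic energy at PBE0-D3(BJ)/def2-SVP//B3LYP-D3(BJ)/def2-SVP in the gas phase. Then comes a barrier that comes to 18.1 kcal/mol above the separated molecules, in electronic energy at M06-2X/6-31G(d)//B3LYP-D3(BJ)/def2-SVP in the gas phase. After that I note a barrier that comes to 21.9 kcal/mol above the separated molecules, in electronic energy at ωB97X-D/6-311+G(d,p)//B3LYP-D3(BJ)/def2-SVP in the gas phase. My list closes with a barrier that comes to 22.9 kcal/mol above the separated molecules, in electronic energy at ωB97M-V/def2-TZVP//B3LYP-D3(BJ)/def2-SVP in the gas phase.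

One more question is open: what lies between the two sides of the reaction, the ring against the separate molecules? I go through the same order again. At the start stands a reaction energy that comes to -30.5 kcal/mol between the separate, relaxed molecules of the two sides, in electronic energy at B3LYP-D3(BJ)/def2-SVP in the gas phase. Next I note a reaction energy that comes to -22.7 kcal/mol between the separate, relaxed molecules of the two sides, in electronic energy at B3LYP-D3(BJ)/def2-TZVP//B3LYP-D3(BJ)/def2-SVP in the gas phase. Then comes a reaction energy that comes to -38.6 kcal/mol between the separate, relaxed molecules of the two sides, in electronic energy at PBE0-D3(BJ)/def2-SVP//B3LYP-D3(BJ)/def2-SVP in the gas phase. I add a reaction energy that comes to -37.1 kcal/mol between the separate, relaxed molecules of the two sides, in electronic energy at M06-2X/6-31G(d)//B3LYP-D3(BJ)/def2-SVP in the gas phase. The next entry is a reaction energy that comes to -30.6 kcal/mol between the separate, relaxed molecules of the two sides, in electronic energy at ωB97X-D/6-311+G(d,p)//B3LYP-D3(BJ)/def2-SVP in the gas phase. The list ends on a reaction energy that comes to -31.2 kcal/mol between the separate, relaxed molecules of the two sides, in electronic energy at ωB97M-V/def2-TZVP//B3LYP-D3(BJ)/def2-SVP in the gas phase.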